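The forecaster thought first of a dipole held rigid in the five-membered ring of the left-hand molecule in this reaction: `O=C1CC[N+:7](=[CH2:4])[N-:2]1.COC(OC)[C:6]#[CH:5]>>COC(OC)[C:6]1=[CH:5][N:2]2C(=O)CC[N:7]2[CH2:4]1`. As drawn, from left to right, this step is a 1,3-dipolar cycloaddition of an azomethine imine to an alkyne. Partner A is `[CH2:4]=[N+:7]1CCC(=O)[N-:2]1`, which bears N2, C4 and N7, and partner B is `[CH:5]#[C:6]C(OC)OC`, which bears C5 and C6.

Reading the drawing for later use. The ring of partner A has five members: two nitrogens, the carbonyl carbon and two methylene carbons. N7 carries the formal positive charge and a double bond to the methylene carbon C4. N2 carries the formal negative charge; it is bonded to N7 and to the carbonyl carbon. Partner B is a terminal alkyne: C5 carries the hydrogen and C6 carries the dimethoxymethyl group. Two bonds form, C4-C6 and N2-C5. C4-N7 drops to a single bond. C6-C5 is drawn triple on the left and double on the right, and the hydrogen stays on C5. The product as drawn is two five-membered rings that share a nitrogen-nitrogen bond, with the carbonyl group and the dimethoxymethyl group both still in place.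

Next, what somebody holding only the structures would say. The forecaster reasoned that both partners were neutral and that the alkyne was unactivated. It expected the acetal group to ease the barrier only slightly. It also assumed that the complex of the two partners would absorb some of their attraction. On the lengths, the forecaster expected C4-C6 to be the shorter forming bond at the saddle point. It reasoned that C4 was a small methylene end and that the acetal carbon beside C6 would stabilise developing negative character there. The forecaster judged this pairing to be the better match. The forecaster expected N2-C5 to stay longer, with C5 as the terminal alkyne carbon. For the look of the saddle point, the forecaster pictured an alkyne only slightly bent and a dipole only modestly distorted. The forecaster concluded that the transition state would be central.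

Over to the calculation. The setting, unless another is named: electronic energy with zero-point energy, ωB97M-V/def2-TZVP//B3LYP-D3(BJ)/def2-SVP, the gas phase, with a barrier measured from the complex of the two partners. One thing to note down about the route: the path has a single stage. How far down does the step go between its two minima? The calculation arrives at a reaction energy that comes to -49.3 kcal/mol between the minima at the two ends of the path, in electronic energy with zero-point energy at ωB97M-V/def2-TZVP//B3LYP-D3(BJ)/def2-SVP in the gas phase. And how high is the climb from the complex, across the functionals tried on the same geometries? With the saddle point and the minima on both sides kept as optimised at B3LYP-D3(BJ)/def2-SVP, the barrier in electronic energy with zero-point energy above the complex of the two partners in the gas phase comes to 13.8 kcal/mol at B3LYP-D3(BJ)/def2-SVP, 16.9 kcal/mol at M06-2X/def2-TZVP, 13.1 kcal/mol at PBE0-D3(BJ)/def2-TZVP, 17.7 kcal/mol at ωB97X-D/def2-TZVP and 15.9 kcal/mol at ωB97M-V/def2-TZVP. The blind forecast of 14.0 kcal/mol for the barrier in electronic energy with zero-point energy above the complex of the two partners at ωB97M-V/def2-TZVP//B3LYP-D3(BJ)/def2-SVP in the gas phase lies 1.9 kcal/mol under the calculated value and counts as a hit.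

What do the forming bonds measure at the saddle point? The optimised structure has C4-C6 measuring 2.20 Å at the transition state. The forecast of 2.25 Å for C4-C6 is 0.05 Å longer than the calculated value and counts as a hit. Over at the nitrogen end of the new ring, the same structure has N2-C5 measuring 2.23 Å. The forecast of 2.42 Å for N2-C5 is 0.19 Å longer than the calculated value. For scale, the finished ring has C4-C6 measuring 1.52 Å at the product end of the path and N2-C5 measuring 1.39 Å.

Lengths alone leave the electrons out, so bond orders come in here. Bond orders are Wiberg bond orders in the IAO basis and charges are IAO charges, at B3LYP-D3(BJ)/def2-SVP. The bond order of C4-C6 at the transition state, 0.32, and that of N2-C5, 0.28, are about the same. On the side of the old multiple bonds, the same structure has a bond order of 1.41 for C4-N7 at the transition state and a bond order of 2.51 for C6-C5. Which way does charge move between the partners at this point? In the computed structure, partner A has given up 0.05 e of charge at the transition state, and partner B has taken up 0.05 e of charge at the transition state.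

So how far along the path does the saddle point sit? C4-C6 stands at 32% of its change in bond order at the transition state, and N2-C5 stands at 25% of its change in bond order. On average the two forming bonds stand at 28% of their change in bond order. The blind forecast that the transition state would be central does not hold: this is an early transition state.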